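The making and breaking of bonds is read from the labelled reaction `O=[C:4]=[CH2:8].C[C:9](C)=[C:2]=O>>C[C:9]1(C)[C:4](=O)[CH2:8][C:2]1=O`. The step drawn here, read from left to right, is a [2+2] cycloaddition of two ketenes to a cyclobutane-1,3-dione. C8-C2 and C4-C9 are the two bonds to be made. C8-C4 drops to a single bond, and C9-C2 drops to a single bond. In the parent ketene, C8 is a methylene end bearing two hydrogens, and C4 bears a doubly bonded oxygen. In dimethylketene, C9 bears two methyl groups, and C2 bears a doubly bonded oxygen. Each new bond joins the oxygen-bearing carbon of one molecule to the terminal carbon of the other. The product is a four-membered ring running C9, C4, C8, C2, in which C8 and C9 lie between the two carbonyl carbons. The level is B3LYP-D3(BJ)/def2-SVP throughout, and the kind of energy is electronic; no structure was relaxed in a solvent model: each such model acts on the gas-phase geometries as they are; the zero of every barrier is the separated molecules. This step's barrier is 18.2 kcal/mol in the gas phase and 12.1 kcal/mol in a conductor-like polarizable continuum model of acetonitrile; the shift with the change of medium is -6.1 kcal/mol. With 45 steps of this class counted, the shift of the barrier has -4.7 kcal/mol as its median and -6.5 kcal/mol to -3.3 kcal/mol as the span of eight in ten; this step belongs to those counted and lies within that span. As for a further step of this class, the barrier in the gas phase less 4.7 kcal/mol serves as the estimate of the one in the conductor-like model of acetonitrile; that estimate has a margin of 1.8 kcal/mol, the span's greatest distance from the median; such a margin leaves the continuum model's own error aside. This step's barrier by the rule is 18.2 kcal/mol less 4.7 kcal/mol, which is 13.5 kcal/mol, while the conductor-like model of acetonitrile gives 12.1 kcal/mol; the gap, 1.4 kcal/mol, lies inside the margin; the barrier in the gas phase, left as it is, lies 6.1 kcal/mol from the value computed in the conductor-like model of acetonitrile.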